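Look at what sits on the reacting atoms of this bridged lactone: `C[C@:7]12[CH:10]=[CH:1][C@H:9]([C:4](=O)[O:5]1)[C:11](CO)=[CH:2]2`. C7 carries a methyl group and the ring oxygen O5. C9 carries a hydrogen and the carbonyl carbon C4. C11 is bonded to C9 and holds a hydroxymethyl group. In the second member you find one difference, a trifluoromethyl group on C11: `C[C@@:7]12[CH:10]=[CH:1][C@@H:9]([C:4](=O)[O:5]1)[C:11](C(F)(F)F)=[CH:2]2`. Where does the change sit, then? It sits next to C9, an atom that must give up a bond, while C11 itself keeps all of its bonds to its neighbours.

What has to happen? Two bonds must break, C9-C4 and C7-O5. Carbon dioxide leaves, and the six-membered carbocycle of the reactant comes out as the ring of `Cc1cccc(CO)c1`.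

What should the swap of groups do? The forecaster reasoned that the ester oxygen would carry the electron pair away, and that the ring fragment would take on cationic character. The forecaster pictured C11 as part of that fragment. It reasoned that a group drawing electron density from the fragment should destabilise the transition state. The trifluoromethyl group was thought to do this strongly by induction, and the forecaster judged the hydroxymethyl group roughly neutral. The forecaster reasoned that the hydroxyl might also cling to the carbonyl oxygen in the reactant, and that this would narrow the effect without reversing it. The forecaster expected the hydroxymethyl member to have the lower barrier, and it guessed a figure for the gap.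

Unless something else is named, an energy here is an electronic energy at ωB97M-V/def2-TZVP on geometries from B3LYP-D3(BJ)/def2-SVP in the gas phase, and a barrier is counted from the minimum at the reactant end of the path. The blind forecast that the hydroxymethyl member would have the lower barrier holds: the barrier in electronic energy above the minimum at the reactant end of the path at ωB97M-V/def2-TZVP//B3LYP-D3(BJ)/def2-SVP in the gas phase for the hydroxymethyl member, 15.8 kcal/mol, is lower than that for the trifluoromethyl member, 18.1 kcal/mol. On the size of the gap, the blind forecast of 1.5 kcal/mol for the gap by which the hydroxymethyl member would lie below the other, both barriers taken in electronic energy above the minimum at the reactant end of the path at ωB97M-V/def2-TZVP//B3LYP-D3(BJ)/def2-SVP in the gas phase, came out 0.8 kcal/mol too small, which counts as a hit. Side by side, the barrier in electronic energy above the minimum at the reactant end of the path at ωB97M-V/def2-TZVP//B3LYP-D3(BJ)/def2-SVP in the gas phase of the hydroxymethyl member lies 2.3 kcal/mol below that of the trifluoromethyl member.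

Now you turn to the two transition states. Start at the atom next to the change: C9 is bonded to C11, and C9-C4 is the bond it must give up. By bond order is meant the Wiberg bond order in the IAO basis, at B3LYP-D3(BJ)/def2-SVP. C9-C4 at the transition state of the hydroxymethyl member, 1.68 Å, is shorter than that bond at the transition state of the trifluoromethyl member, 1.74 Å, and the share of its change in bond order that C9-C4 has made at the transition state of the trifluoromethyl member, 27%, is larger than that at the transition state of the hydroxymethyl member, 20%.

What about the other breaking bond, at the far end of the bridge? The two members are about the same in the C7-O5 distance and the share of its change in bond order that C7-O5 has made, all at the transition state.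

And inside each member, how do the two bonds stand against each other? At the transition state of the hydroxymethyl member, C7-O5 is further along than C9-C4, and C7-O5 is further along than C9-C4 at the transition state of the trifluoromethyl member. Where on the path do these saddle points lie? The transition state is early in both members.

Where does the step end? The reaction energy in electronic energy between the minima at the two ends of the path at ωB97M-V/def2-TZVP//B3LYP-D3(BJ)/def2-SVP in the gas phase for the trifluoromethyl member, -45.7 kcal/mol, and that for the hydroxymethyl member, -44.8 kcal/mol, are about the same.

One last question for you: how far does the effect hang on the method? The hydroxymethyl member has a 10.7 kcal/mol barrier in electronic energy above the minimum at the reactant end of the path at B3LYP-D3(BJ)/def2-SVP in the gas phase for the hydroxymethyl member. The trifluoromethyl member has a 12.9 kcal/mol barrier in electronic energy above the minimum at the reactant end of the path at B3LYP-D3(BJ)/def2-SVP in the gas phase for the trifluoromethyl member.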